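Bonds to make in `C[C:3](C)=[S+:6][O-:4].[CH:9]#[CH:5]>>C[C:3]1(C)[S:6][O:4][CH:5]=[CH:9]1`: C3-C9 and O4-C5, with C3-S6 and C9-C5 giving up bond order. The step drawn here, read from left to right, is a 1,3-dipolar cycloaddition of a sulfine (a thiocarbonyl oxide) to an alkyne.

Start with the sulfine, `C[C:3](C)=[S+:6][O-:4]`. C3 is its carbon end: it carries two methyl groups and a double bond to S6. S6 bears the formal positive charge and a single bond to O4, and O4 bears the formal negative charge. The two ends of the three-atom chain C3, S6, O4 are therefore C3 and O4, and those are the atoms that take up the new bonds. The partner is ethyne, `[CH:9]#[CH:5]`: C9 and C5 joined by a triple bond, with one hydrogen on each and nothing else. The two alkyne carbons are alike as drawn, so pairing C9 with C3 and C5 with O4 gives the same product as the opposite pairing.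

At the saddle point the reacting atoms form a ring of five atoms: C3, S6, O4, C5 and C9. On the way to the product, C3-S6 drops to a single bond and C9-C5 goes from triple to double. S6-O4 is drawn single on both sides. The formal charges on S6 and O4 are gone in the product, `C[C:3]1(C)[CH:9]=[CH:5][O:4][S:6]1`, whose new feature is a five-membered ring closed by C3-C9 and O4-C5. C3 now bears its two methyl groups, S6 and C9, and C5 bears O4, C9 and its hydrogen.

Gas phase, electronic energies, barriers from the separated molecules; the geometries come from B3LYP-D3(BJ)/def2-SVP. At B3LYP-D3(BJ)/def2-SVP this step's barrier is 14.8 kcal/mol, at B3LYP-D3(BJ)/def2-TZVP 22.0 kcal/mol: a move by +7.2 kcal/mol. Its class, 511 steps computed alike, has a median of +8.2 kcal/mol for that change, with eight of ten from +6.9 kcal/mol to +9.8 kcal/mol: this step lies inside that span. A next step of this class computed alike: its barrier at B3LYP-D3(BJ)/def2-SVP plus the class's median, give or take 1.6 kcal/mol, is what to expect at B3LYP-D3(BJ)/def2-TZVP: it held in eight of ten or more of these steps. Held against this step: the sum, 23.0 kcal/mol, lies 1.0 kcal/mol from the barrier at B3LYP-D3(BJ)/def2-TZVP, 22.0 kcal/mol: inside the allowance.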